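The bonds that have to be broken in `Cc1ccc([C:8]2=[CH:1][CH2:9][S:4](=O)(=O)[C@@H:5]2C)cc1>>Cc1ccc(/[C:8]([CH:1]=[CH2:9])=[CH:5]\C)cc1.O=[S:4]=O` are C9-S4 and C5-S4, while C9-C1 rises to a double bond, C8-C5 rises to a double bond, and C1-C8 drops to a single bond. The step drawn here, read from left to right, is a cheletropic loss of sulfur dioxide from a 3-sulfolene to a diene. Between atoms that start apart, no bond has to be made. The reactant is a five-membered ring built from C8, C1, C9, S4 and C5, with a double bond between C1 and C8 and single bonds along the rest of the ring. S4 is a sulfone sulfur: it carries two oxygen atoms by double bonds, and its two carbon partners are C9 and C5. C9 is a methylene carbon and C1 bears one hydrogen. C8 bears the para-tolyl group. C5 bears a methyl group and one hydrogen, and it is the one stereocentre drawn in the reactant. On the product side, S4 keeps its two oxygen atoms and stands free of carbon as sulfur dioxide. The other product is an open chain of four carbons, running C9, C1, C8, C5, with a methylene end at C9 and the para-tolyl group on the inner carbon C8. C5 is now an alkene carbon, and across C8-C5 its methyl group is drawn cis to the para-tolyl group. One level serves throughout, B3LYP-D3(BJ)/def2-SVP, and the energies are electronic; nothing was optimised in a solvent model: the gas-phase geometries are kept, and the energy in such a model is computed on them as they are; the zero of every barrier is the reactant at its lowest located minimum. For this step the calculation gives a barrier of 20.4 kcal/mol in the gas phase and of 21.4 kcal/mol in a conductor-like polarizable continuum model of toluene; that makes a shift of +1.0 kcal/mol. Across the 494 steps counted in this class, the median shift of the barrier is +0.7 kcal/mol; eight of ten lie between +0.1 kcal/mol and +1.2 kcal/mol; this step is one of the counted; it lies within that span. Where a further step of this class comes in, the barrier in the conductor-like model of toluene is estimated as the one in the gas phase plus 0.7 kcal/mol; that estimate has a margin of 0.6 kcal/mol (so far does the span reach from its median); the margin is on the shift alone, not on how true the continuum model is; the margin of this class is larger than half of its median shift (0.6 kcal/mol against 0.7 kcal/mol): in eight of ten counted steps the barrier shifts the same way, by +0.1 kcal/mol at one end and +1.2 kcal/mol at the other. For the step at hand, 20.4 kcal/mol plus 0.7 kcal/mol gives 21.1 kcal/mol; the barrier computed in the conductor-like model of toluene is 21.4 kcal/mol; the two lie 0.3 kcal/mol apart, inside the margin; with nothing added the gap would be 1.0 kcal/mol. B3LYP-D3(BJ)/def2-SVP puts this step's gas-phase barrier too low: on the same geometries ωB97M-V/def2-TZVP gives 33.0 kcal/mol.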